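What bonds change in the step `CS[C:8](=[S:7])[O:6][c:1]1ccccc1OC(C)=O>>CS[C:8]([S:7][c:1]1ccccc1OC(C)=O)=[O:6]`, what is its barrier in two kinds of calculation, and where does it stand among the steps of its class? In the reactant `CS[C:8](=[S:7])[O:6][c:1]1ccccc1OC(C)=O`, C8 bears a methylthio group, a double bond to S7 and a single bond to O6, and O6 links C8 to C1 of a six-membered benzene ring. The ring carbon on one side of C1 bears an acetoxy group, attached through its oxygen, and the ring carbon on the other side bears hydrogen. As drawn, from left to right, this step is a 1,3 shift of an aryl group from oxygen to sulfur in O-aryl thiono compounds. S7 has C8 as its only neighbour, and O6 has C1 and C8 as its only neighbours. The chain from C1 to S7 runs through O6 and C8. Two changes are drawn at C1: C1-O6 breaks and C1-S7 forms. Two are drawn at C8: O6-C8 rises to a double bond and C8-S7 drops to a single bond. The product `CS[C:8](=[O:6])[S:7][c:1]1ccccc1OC(C)=O` is new in two places: C1 now bears S7, which links the ring to C8, and C8 now bears O6 as a carbonyl oxygen. The two species are isomers, and neither carries a formal charge. The geometries come from B3LYP-D3(BJ)/def2-SVP; the barriers, electronic energies in the gas phase, count from the reactant at its lowest located minimum. 42.7 kcal/mol at B3LYP-D3(BJ)/def2-SVP, 43.4 kcal/mol at ωB97M-V/def2-TZVP: this step's barrier moves by +0.7 kcal/mol between the two. Computed alike, 253 steps of its class show a median move of +1.6 kcal/mol; eight of ten moves range from +1.0 kcal/mol to +2.2 kcal/mol: this step lies under the lower end of that span. For a next step of this class computed alike, add the class's median to its barrier at B3LYP-D3(BJ)/def2-SVP and allow 0.6 kcal/mol either way for the barrier at ωB97M-V/def2-TZVP: for eight of ten or more of the counted steps the allowance was enough. Left as it stands, this step's 42.7 kcal/mol at B3LYP-D3(BJ)/def2-SVP lies 0.7 kcal/mol from its barrier at ωB97M-V/def2-TZVP; with the median added the sum reads 44.3 kcal/mol and misses by 0.9 kcal/mol: outside the allowance; for this one step adding the median widens the miss. This step is one of the 253 steps counted.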